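On seeing `C=C[NH:7][NH:5][CH:4](C)[OH:1]`, the forecaster thought of a loss of water within one molecule. The drawn structures say which bonds are involved. The hydroxyl oxygen O1 sits on the saturated carbon C4, which also bears a methyl group and is bonded to N5. N5 is bonded to N7, and N7 carries the hydrogen H7 and a vinyl group. On the way to `C=C/[N:7]=[NH+:5]/[CH-:4]C` and `[OH2:1]`, C4-O1 breaks, N7-H7 breaks, and O1-H7 forms. The atoms H7, N7, N5, C4 and O1 make up a ring of five.

The forecaster reasoned that the hydrogen would cross this ring while the carbon-oxygen bond gives way. It reasoned that the product, drawn with a positive charge on N5 and a negative charge on C4, would be costly to make without a surrounding medium. The forecaster argued that the methyl group on C4 should offer the negative carbon no support. From this cost it inferred that the climb should be steep, and that the saddle point should look like the products. The forecaster pictured the hydrogen somewhat past the midpoint of its transfer, so it expected the bond to nitrogen to be stretched and the bond to oxygen to be the closer contact of the two.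

The geometry comes next. At the start, the calculation gives N7-H7 measuring 1.02 Å at the reactant end of the path and C4-O1 measuring 1.43 Å. At the saddle point it gives 1.25 Å for O1-H7 and 2.07 Å for C4-O1 and 1.28 Å for N7-H7 at the transition state. The water molecule ends with O1-H7 measuring 0.98 Å at the product end of the path. The saddle point carries a single imaginary frequency of 1419i cm-1. In that mode, O1-H7 makes up 54% of the stretching of the three forming and breaking bonds in the imaginary mode, and N7-H7 makes up 46% of the stretching of the three forming and breaking bonds in the imaginary mode. For the carbon-oxygen bond, C4-O1 makes up 1% of the stretching of the three forming and breaking bonds in the imaginary mode.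

How far has each bond changed at this point? For what follows, charges are IAO charges and bond orders are Wiberg bond orders in the IAO basis, at B3LYP-D3(BJ)/def2-SVP. The calculation finds an O1-H7 bond order of 0.43 at the transition state and an N7-H7 bond order of 0.48. For the two bonds to hydrogen, at the transition state, O1-H7 and N7-H7 are about equally far along, and along the path O1-H7 and N7-H7 change together. For the bond to the leaving oxygen, C4-O1 has covered 64% of the way to its product bond order at the transition state. Its neighbour in the ring shows a C4-N5 bond order of 1.43. Over the whole set, on average the three forming and breaking bonds stand at 57% of their change in bond order, and the calculation gives a synchronicity of 0.94 at the transition state. As to the course of the reaction, the path runs in one stage.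

The charges can be followed on the oxygen. The calculation puts -0.56 e on O1 at the reactant end of the path and -0.68 e on O1 at the transition state.

Now the energies, for which a convention is needed: energies are given in electronic energy at ωB97M-V/def2-TZVP//B3LYP-D3(BJ)/def2-SVP in the gas phase, unless something else is named, and a barrier is counted from the minimum at the reactant end of the path. The calculation gives a 46.7 kcal/mol barrier in electronic energy above the minimum at the reactant end of the path at ωB97M-V/def2-TZVP//B3LYP-D3(BJ)/def2-SVP in the gas phase. The step ends with a reaction energy of 19.8 kcal/mol in electronic energy between the minima at the two ends of the path at ωB97M-V/def2-TZVP//B3LYP-D3(BJ)/def2-SVP in the gas phase.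

The items of the forecast can now be taken one by one. On the height of the climb, the blind forecast of 52.0 kcal/mol for the barrier in electronic energy above the minimum at the reactant end of the path at ωB97M-V/def2-TZVP//B3LYP-D3(BJ)/def2-SVP in the gas phase came out 5.3 kcal/mol too high. On the place of the saddle point along the path, the blind forecast that the transition state would be late does not hold: the saddle point is central. On the bond that forms, the blind forecast of 1.20 Å for O1-H7 at the transition state came out 0.05 Å too short, which counts as a hit. On the bond from nitrogen to hydrogen, the forecast of 1.30 Å for N7-H7 came out 0.02 Å too long, which counts as a hit.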